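Start with what the drawing of `C=[C:7]=[C:9](N)/[N:6]=[CH:1]/N` puts around the reacting atoms. C1 carries the hydrogen H1 and an amino group, and it is double-bonded to N6. N6 is single-bonded to C9, which bears a second amino group. C9 is double-bonded to C7, and C7 is the middle carbon of an allene, double-bonded on its other side to a terminal methylene end. C7 has no hydrogen of its own.

In the product `C=[CH:7]/[C:9](N)=[N:6]\[C-:1]=[NH2+]` that hydrogen has moved. C1-H1 breaks and C7-H1 forms. C9-C7 and C1-N6 drop to single bonds, and C9-N6 rises to a double bond. C7 is now an ordinary vinyl carbon. C1 is left with a formal negative charge, next to an amino nitrogen drawn with a formal positive charge and a double bond to C1. The whole reaction is `C=[C:7]=[C:9](N)/[N:6]=[CH:1]/N>>C=[CH:7]/[C:9](N)=[N:6]\[C-:1]=[NH2+]`.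

Count the atoms that the hydrogen has to bridge: C1, N6, C9, C7 and H1 itself. At the saddle point these reacting atoms form a ring of five atoms.

For anyone planning around such a hydrogen shift there are a few plain questions. How high is the climb to that saddle point? Where does the product lie against the starting material? And what happens to these numbers when the same structures are handed to other levels of theory?

A word on conventions comes before any energy: the level is B3LYP-D3(BJ)/def2-SVP in the gas phase and the energies are given in electronic energy, unless something else is named; a barrier is counted from the minimum at the reactant end of the path.

For the climb itself the calculation gives a barrier of 25.9 kcal/mol in electronic energy above the minimum at the reactant end of the path at B3LYP-D3(BJ)/def2-SVP in the gas phase. Next come the single points on the stored structures, and with the saddle point and the minima on both sides kept as optimised at B3LYP-D3(BJ)/def2-SVP, the barrier in electronic energy above the minimum at the reactant end of the path in the gas phase comes to 25.9 kcal/mol at B3LYP-D3(BJ)/def2-SVP, 26.4 kcal/mol at B3LYP/def2-SVP, 31.0 kcal/mol at M06-2X/def2-TZVP and 28.9 kcal/mol at ωB97M-V/def2-TZVP.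

The energy of the product against the starting material is a separate matter. For it the calculation gives a reaction energy of 3.5 kcal/mol in electronic energy between the minima at the two ends of the path at B3LYP-D3(BJ)/def2-SVP in the gas phase. Leaving out the dispersion term, the calculation gives a reaction energy of 3.9 kcal/mol in electronic energy between the minima at the two ends of the path at B3LYP/def2-SVP//B3LYP-D3(BJ)/def2-SVP in the gas phase. The third level in the series yields a reaction energy of 6.4 kcal/mol in electronic energy between the minima at the two ends of the path at M06-2X/def2-TZVP//B3LYP-D3(BJ)/def2-SVP in the gas phase. The fourth yields a reaction energy of 5.6 kcal/mol in electronic energy between the minima at the two ends of the path at ωB97M-V/def2-TZVP//B3LYP-D3(BJ)/def2-SVP in the gas phase.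

Now the shifts of the barrier against the starting level, in the same order. As for the dispersion term, at B3LYP-D3(BJ)/def2-SVP, in electronic energy, the D3(BJ) dispersion term moves the barrier, counted from the minimum at the reactant end of the path, by 0.5 kcal/mol, which counts as about the same. For the next level the calculation finds that, in electronic energy in the gas phase, the change from B3LYP-D3(BJ)/def2-SVP to M06-2X/def2-TZVP//B3LYP-D3(BJ)/def2-SVP raises the barrier, counted from the minimum at the reactant end of the path, by 5.1 kcal/mol. For the remaining level it finds that, in electronic energy in the gas phase, the change from B3LYP-D3(BJ)/def2-SVP to ωB97M-V/def2-TZVP//B3LYP-D3(BJ)/def2-SVP raises the barrier, counted from the minimum at the reactant end of the path, by 3.1 kcal/mol.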